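`CC(=O)[N-:1][N+:5](C)=[CH2:6].O=C[CH:8]=[CH2:9]`

On seeing the structures, the forecaster thought of a dipole adding across a carbon-carbon double bond. It reasoned that the dipole should act as the donor and that the enal should act as the acceptor. The forecaster judged N1 to be the strongest nucleophilic site of the dipole, though it thought the acetyl group would damp it. It pictured C9 as the electrophilic end of the alkene. From this pairing the nitrogen-carbon contact was expected to be the tighter of the two at the saddle point, and the carbon-carbon contact was expected to be the longer one.

For the height of the climb, the forecaster assumed a value typical for this kind of dipole with an activated alkene. It thought the cost of organising two partners would add to that value. The forming bonds were expected to be long, so the forecaster concluded that the transition state would be early.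

What do the drawn structures say? The whole change is `CC(=O)[N-:1][N+:5](C)=[CH2:6].O=C[CH:8]=[CH2:9]>>CC(=O)[N:1]1[N:5](C)[CH2:6][C@H:8](C=O)[CH2:9]1`. To name the two molecules, partner A is `[CH2:6]=[N+:5](C)[N-:1]C(C)=O`, which bears N1, N5 and C6, and partner B is `[CH2:9]=[CH:8]C=O`, which bears C8 and C9. In partner A the nitrogen N1 carries the acetyl group and a formal negative charge. N5 carries a methyl group and a formal positive charge, and C6 is a methylene end. In partner B the carbon C8 bears the aldehyde group and C9 is the terminal carbon. C6-C8 forms and N1-C9 forms. C6-N5 drops to a single bond, and C8-C9 drops to a single bond. The product `CC(=O)N1C[C@@H](C=O)CN1C` holds a five-membered ring with two neighbouring nitrogen atoms.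

How many stages does the path have? In the calculation, the path has a single stage. The saddle point has the endo shape, with the aldehyde group s-cis to the C8-C9 double bond, and shows a single imaginary frequency of 228i cm-1.

How long is the carbon-carbon contact there? The optimised saddle point has C6-C8 at 2.53 Å at the transition state. The forecast of 2.40 Å for C6-C8 came out 0.13 Å too short, which counts as a hit.

And the contact from nitrogen to carbon? The same structure places N1-C9 at 2.06 Å. On this second distance, the forecast of 2.10 Å for N1-C9 came out 0.04 Å too long, which counts as a hit.

How far have the bonds changed at that point? A convention comes before the answer: by bond order is meant the Wiberg bond order in the IAO basis, by charge the IAO charge, at B3LYP-D3(BJ)/def2-SVP. For the one bond, C6-C8 has covered 17% of the way to its product bond order at the transition state, and for the other, N1-C9 has covered 34% of the way to its product bond order. Over both, the two forming bonds have made 26% of their change in bond order on average. The two bonds that were double in the partners appear as C6-N5 with a bond order of 1.52 and C8-C9 with a bond order of 1.48. As to where the saddle point lies along the way, the blind forecast that the transition state would be early holds: the transition state is early.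

Does charge move between the molecules? By the computed charges, partner A has given up 0.19 e of charge at the transition state.

What does reaching this shape cost each molecule? Energies now enter, and unless something else is named, an energy here is a free energy (harmonic, 1 M) at ωB97M-V/def2-TZVP on geometries from B3LYP-D3(BJ)/def2-SVP in the gas phase, and a barrier is counted from the complex of the two partners. In the split of the climb into its parts, the 9.3 kcal/mol of electronic energy to distort partner A, the 7.5 kcal/mol of electronic energy to distort partner B and the electronic interaction energy of -18.7 kcal/mol between them add up to the barrier of -1.9 kcal/mol in electronic energy above the separated molecules at B3LYP-D3(BJ)/def2-SVP in the gas phase.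

How high is the barrier itself? Two of the other functionals come before the reference value. One of them yields a barrier in free energy (harmonic, 1 M) above the complex of the two partners at PBE0-D3(BJ)/def2-SVP//B3LYP-D3(BJ)/def2-SVP in the gas phase that comes to 3.0 kcal/mol. Another yields a barrier in free energy (harmonic, 1 M) above the complex of the two partners at M06-2X/def2-TZVP//B3LYP-D3(BJ)/def2-SVP in the gas phase that comes to 7.1 kcal/mol. The reference treatment arrives at a barrier in free energy (harmonic, 1 M) above the complex of the two partners at ωB97M-V/def2-TZVP//B3LYP-D3(BJ)/def2-SVP in the gas phase that comes to 7.0 kcal/mol. The blind forecast of 21.0 kcal/mol for the barrier in free energy (harmonic, 1 M) above the complex of the two partners at ωB97M-V/def2-TZVP//B3LYP-D3(BJ)/def2-SVP in the gas phase came out 14.0 kcal/mol too high.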